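I start from the drawing: `COC(=O)C[N:6]=[N+:5]=[N-:7].FC(F)C[C:8]#[CH:3]>>COC(=O)C[n:6]1[n:5][n:7][c:8](CC(F)F)[cH:3]1`. N6 carries a methylene, and that methylene carries the ester group. C8 carries a methylene too, and that one carries the difluoromethyl group. C3 is the alkyne end and bears hydrogen. N5 sits in the middle of the azide chain, and N7 sits at its free end. So N6-C3 forms and N7-C8 forms. The drawn product holds a ring of five atoms. As drawn, from left to right, this step is a 1,3-dipolar cycloaddition of an azide to an alkyne.

How high should this climb be? The forecaster reasoned that the ester group would lower the azide orbitals slightly. It reasoned that the difluoromethyl group would act weakly through its saturated linker. The forecaster judged that neither partner would be strongly activated. It expected a barrier typical of an unactivated azide and a terminal alkyne. And the energy released? The forecaster reasoned that pi bonds would be traded for new sigma bonds and that the product would gain aromatic stabilisation. It expected the step to release energy.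

Now I fix my convention. Unless something else is named, an energy here is an electronic energy at ωB97M-V/def2-TZVP on geometries from B3LYP-D3(BJ)/def2-SVP in the gas phase and a barrier is counted from the separated molecules. The climb comes out as a 19.1 kcal/mol barrier above the separated molecules, in electronic energy at ωB97M-V/def2-TZVP//B3LYP-D3(BJ)/def2-SVP in the gas phase. The blind forecast of 24.0 kcal/mol for the barrier in electronic energy above the separated molecules at ωB97M-V/def2-TZVP//B3LYP-D3(BJ)/def2-SVP in the gas phase came out 4.9 kcal/mol too high.

Where do I count from? I now move the zero to the other end of the approach. Here the calculation shows a 24.2 kcal/mol barrier above the complex of the two partners, in electronic energy at ωB97M-V/def2-TZVP//B3LYP-D3(BJ)/def2-SVP in the gas phase. I check the distance between the two zeros next. Counted from the complex of the two partners the barrier in electronic energy at B3LYP-D3(BJ)/def2-SVP in the gas phase is 8.1 kcal/mol higher than counted from the separated molecules. Keep basis-set superposition in mind: with a double-zeta basis, partners that sit close use each other's basis functions, so the complex and the saddle point both come out a few kcal/mol too low relative to the separated molecules.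

Now I hold the geometries still and change the level. One set of structures, the saddle point and the minima on both sides as optimised at B3LYP-D3(BJ)/def2-SVP, gives a barrier in electronic energy above the separated molecules in the gas phase of 13.1 kcal/mol at B3LYP-D3(BJ)/def2-SVP, 12.5 kcal/mol at B3LYP-D3(BJ)/6-31G(d), 13.1 kcal/mol at PBE0-D3(BJ)/def2-SVP, 18.9 kcal/mol at ωB97X-D/6-311+G(d,p) and 19.1 kcal/mol at ωB97M-V/def2-TZVP. I take the comparisons in turn. To begin, set against B3LYP-D3(BJ)/def2-SVP, B3LYP-D3(BJ)/6-31G(d)//B3LYP-D3(BJ)/def2-SVP moves the barrier, counted from the separated molecules, by 0.6 kcal/mol: the two values count as about the same; both barriers are in electronic energy in the gas phase. Next, set against B3LYP-D3(BJ)/def2-SVP, PBE0-D3(BJ)/def2-SVP//B3LYP-D3(BJ)/def2-SVP moves the barrier, counted from the separated molecules, by 0.0 kcal/mol: the two values count as about the same; both barriers are in electronic energy in the gas phase. Then, set against B3LYP-D3(BJ)/def2-SVP, ωB97X-D/6-311+G(d,p)//B3LYP-D3(BJ)/def2-SVP raises the barrier, counted from the separated molecules, by 5.8 kcal/mol; both barriers are in electronic energy in the gas phase.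

Continuum solvent comes next, and I go through four cases. The barrier, counted from the separated molecules, rises by 1.9 kcal/mol on the way from the gas phase into a conductor-like polarizable continuum model of acetonitrile, at B3LYP-D3(BJ)/def2-SVP, in electronic energy. With the other model of that solvent, the barrier, counted from the separated molecules, moves by 0.9 kcal/mol on the way from the gas phase into the SMD (solvation model based on density) continuum model of acetonitrile, at B3LYP-D3(BJ)/def2-SVP, in electronic energy: the two values count as about the same. Turning to the second solvent, the barrier, counted from the separated molecules, rises by 1.1 kcal/mol on the way from the gas phase into a conductor-like polarizable continuum model of toluene, at B3LYP-D3(BJ)/def2-SVP, in electronic energy. Finally, the barrier, counted from the separated molecules, moves by 0.2 kcal/mol on the way from the gas phase into the SMD (solvation model based on density) continuum model of toluene, at B3LYP-D3(BJ)/def2-SVP, in electronic energy: the two values count as about the same.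

Where does the step lead? The step has a -76.3 kcal/mol reaction energy between the separate, relaxed molecules of the two sides, in electronic energy at ωB97M-V/def2-TZVP//B3LYP-D3(BJ)/def2-SVP in the gas phase. The blind forecast of -62.0 kcal/mol for the reaction energy in electronic energy between the separate, relaxed molecules of the two sides at ωB97M-V/def2-TZVP//B3LYP-D3(BJ)/def2-SVP in the gas phase came out 14.3 kcal/mol too high. I also note a -68.8 kcal/mol reaction energy between the minima at the two ends of the path, in electronic energy at B3LYP-D3(BJ)/def2-SVP in the gas phase. I finish on a -71.1 kcal/mol reaction energy between the minima at the two ends of the path, in electronic energy at ωB97M-V/def2-TZVP//B3LYP-D3(BJ)/def2-SVP in the gas phase.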